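Drawn out, `C[C:2](=O)[O:9]/[CH:8]=[CH:3]\[C:6](=[O:1])c1ccccn1` and `C[C:2](=O)[O:9]/[CH:8]=[CH:3]\[C:6](=[O:1])C1CC1` share one chain. An acetyl group sits on O9, O9 sits on C8, C8 is double-bonded to C3, C3 is joined to C6, and C6 carries the carbonyl oxygen O1. The two differ in the group on C6: a 2-pyridyl ring in one member, a cyclopropyl ring in the other. What has to change can also be read from the drawing. O1-C2 forms and O9-C2 breaks, and the acetyl group ends up on O1. In the products, `C[C:2](=O)[O:1]/[C:6](=[CH:3]\[CH:8]=[O:9])c1ccccn1` and `C[C:2](=O)[O:1]/[C:6](=[CH:3]\[CH:8]=[O:9])C1CC1`, C6-C3 and C8-O9 are double bonds, and O1-C6 and C3-C8 are single bonds.

The varied group therefore stands on a carbon whose bonds to O1 and C3 both change, right next to the oxygen that takes up the acetyl group. It is bonded to neither C2 nor O9. What can a group in that position do to bonds it does not touch?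

The forecaster reasoned that the group would act on the nucleophilicity of O1 and on the conjugated reactant. The forecaster thought the electron-poor 2-pyridyl ring would pull density away from O1 and would stabilise the reactant more than the transition state. The cyclopropyl ring was expected to donate density to O1 and to offer the reactant little stabilisation. The forecaster concluded that the cyclopropyl member would have the lower barrier. The forecaster expected a real gap, and it thought the group would act at one remove from the changing bonds.

Energies are given in electronic energy at ωB97M-V/def2-TZVP//B3LYP-D3(BJ)/def2-SVP in the gas phase, unless something else is named, and a barrier is counted from the reactant at its lowest located minimum. As for the order of the two members, the blind forecast that the cyclopropyl member would have the lower barrier holds: the barrier in electronic energy above the reactant at its lowest located minimum at ωB97M-V/def2-TZVP//B3LYP-D3(BJ)/def2-SVP in the gas phase for the 2-pyridyl member, 17.4 kcal/mol, is higher than that for the cyclopropyl member, 16.2 kcal/mol. The blind forecast of 2.5 kcal/mol for the gap by which the cyclopropyl member would lie below the other, both barriers taken in electronic energy above the reactant at its lowest located minimum at ωB97M-V/def2-TZVP//B3LYP-D3(BJ)/def2-SVP in the gas phase, came out 1.3 kcal/mol too large, which counts as a hit. Going from one member to the other, the barrier in electronic energy above the reactant at its lowest located minimum at ωB97M-V/def2-TZVP//B3LYP-D3(BJ)/def2-SVP in the gas phase of the cyclopropyl member lies 1.2 kcal/mol below that of the 2-pyridyl member.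

Two barriers say nothing by themselves about the saddle points. Bond orders are Wiberg bond orders in the IAO basis, at B3LYP-D3(BJ)/def2-SVP. The varied group stands next to O1. The bond to ask about next is O1-C2, then O9-C2, and then how evenly the two change. For these bonds, the two members are about the same in the mean share of their change in bond order that the two forming and breaking bonds have made, the share of its change in bond order that O1-C2 has made, the share of its change in bond order that O9-C2 has made and the synchronicity, all at the transition state.

Where on the path do the two saddle points stand? The transition state is central in both members.

And where does each step end? The reaction energy in electronic energy between the separate, relaxed molecules of the two sides at ωB97M-V/def2-TZVP//B3LYP-D3(BJ)/def2-SVP in the gas phase for the 2-pyridyl member, 3.1 kcal/mol, and that for the cyclopropyl member, 3.0 kcal/mol, are about the same.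

One check remains: what does the method used for the geometries say of the two barriers? The barrier in electronic energy above the reactant at its lowest located minimum at B3LYP-D3(BJ)/def2-SVP in the gas phase for the cyclopropyl member, 13.2 kcal/mol, is lower than that for the 2-pyridyl member, 14.4 kcal/mol.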